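The bonds to be made and broken are read from the reaction as drawn, `C[S@:9](=[O:7])[CH2:1][CH2:3]c1ccc(Br)cc1>>C[S:9][OH:7].Brc1ccc([CH:3]=[CH2:1])cc1`: H3-O7 forms, and H3-C3 and C1-S9 break. As drawn, from left to right, this step is a sulfoxide syn elimination. The reactant `C[S@:9](=[O:7])[CH2:1][CH2:3]c1ccc(Br)cc1` is a sulfoxide: sulfur S9 carries a methyl group, the oxygen O7 and the methylene carbon C1, and it is drawn with a defined configuration. C1 is joined to C3, a benzylic methylene carbon that bears H3, a further hydrogen and a para-bromophenyl ring. H3 passes from C3 to O7, and S9 leaves C1. The sulfur-oxygen link, drawn double in the reactant, is drawn single in the product `C[S:9][OH:7]`, methanesulfenic acid, where O7 carries the former H3 and S9 carries the methyl group and O7 alone, with no stereocentre left. C3-C1 rises to a double bond in the other product `[CH2:1]=[CH:3]c1ccc(Br)cc1`, para-bromostyrene, with C1 as its terminal methylene and C3 as the methine carbon on the ring. Every barrier here is an electronic energy at B3LYP-D3(BJ)/def2-SVP; as its zero a barrier has the reactant at its lowest located minimum; the geometries are those optimised in the gas phase, and a solvent model enters by single-point energies on them. This step's barrier stands at 23.6 kcal/mol in the gas phase and at 24.5 kcal/mol in a conductor-like polarizable continuum model of toluene, and the shift is +0.9 kcal/mol. Taking the 106 counted steps of the class together, the median shift of the barrier is +1.1 kcal/mol; eight of ten lie between +0.4 kcal/mol and +1.6 kcal/mol; this step belongs to those counted and lies within that span. For a further step that belongs to this class, its barrier in the gas phase plus 1.1 kcal/mol stands for the one in the conductor-like model of toluene, in most cases within 0.7 kcal/mol (so far does the span reach from its median); what the margin covers is the shift's spread among the counted steps, not a model's error; the margin of this class is larger than half of its median shift (0.7 kcal/mol against 1.1 kcal/mol): in eight of ten counted steps the barrier shifts the same way, by +0.4 kcal/mol at one end and +1.6 kcal/mol at the other. For the step at hand, 23.6 kcal/mol plus 1.1 kcal/mol gives 24.7 kcal/mol; the barrier computed in the conductor-like model of toluene is 24.5 kcal/mol, a distance of 0.2 kcal/mol, inside the margin; with nothing added the gap would be 0.9 kcal/mol.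

How often such an estimate holds was counted on some computed cases of the class; for further cases it may hold less often.

This step's gas-phase barrier is better taken from ωB97M-V/def2-TZVP, which on the same geometries gives 34.5 kcal/mol.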